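What barrier does the step `CC(C)C[n:6]1[n:1][n:2][c:5](C(F)(F)F)[n:3]1>>CC(C)C[N-:6][N+:3]#[C:5]C(F)(F)F.[N:1]#[N:2]` have, where does it stand among the steps of its class, and what allowance goes with a next step of that class? An isobutyl group sits on N6 of `CC(C)C[n:6]1[n:1][n:2][c:5](C(F)(F)F)[n:3]1` and a trifluoromethyl group on C5. The step drawn here, read from left to right, is a loss of dinitrogen from a 2-substituted tetrazole to a nitrile imine. The reactant is a five-membered ring of four nitrogen atoms and one carbon atom. The ring runs N6, N1, N2, C5, N3 and closes back onto N6, so N6 has N1 and N3 as ring neighbours and C5 has N2 and N3. Two ring bonds are cut: C5-N2 breaks and N6-N1 breaks. These two bonds flank the pair N1 and N2, which leaves as `[N:1]#[N:2]`, with N1-N2 drawn as a triple bond. The other product, `CC(C)C[N-:6][N+:3]#[C:5]C(F)(F)F`, is an open chain: C5-N3 is drawn as a triple bond, N3 bears a formal positive charge and N6 bears a formal negative charge. Geometries from B3LYP-D3(BJ)/def2-SVP; on them electronic energies in the gas phase, barriers from the reactant at its lowest located minimum. 53.0 kcal/mol at M06-2X/def2-TZVP, 53.3 kcal/mol at ωB97M-V/def2-TZVP: this step's barrier moves by +0.3 kcal/mol between the two. The moves of 274 steps computed alike in its class have the median +1.1 kcal/mol; between +0.6 kcal/mol and +1.8 kcal/mol fall eight of ten moves: this step lies under the lower end of that span. The barrier at ωB97M-V/def2-TZVP of a next step computed alike is estimated by its barrier at M06-2X/def2-TZVP with the class's median added, give or take 0.7 kcal/mol: in the class itself that held for eight of ten or more of the steps. Taken as it is, this step's barrier at M06-2X/def2-TZVP misses the one at ωB97M-V/def2-TZVP by 0.3 kcal/mol; with the median added it reads 54.1 kcal/mol and misses by 0.8 kcal/mol: outside the allowance; on this step the median added makes the miss larger, not smaller. This step is one of the 274 steps counted.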